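I start at the reactant end of the path, with the two partners as drawn: `O=C1CC[N+:8](=[CH2:2])[N-:6]1.COC(=O)CC[C:1]#[CH:9]>>COC(=O)CC[C:1]1=[CH:9][N:6]2C(=O)CC[N:8]2[CH2:2]1`.

As drawn, from left to right, this step is a 1,3-dipolar cycloaddition of an azomethine imine to an alkyne.

I read the left partner now. Its ring holds a carbonyl carbon, two methylene carbons and two nitrogens. The ring has five atoms. N8 carries the positive charge. N8 also holds a double bond to the outer methylene carbon, C2. N6 carries the negative charge. N6 is bonded to N8 and to the carbonyl carbon.

Now the right partner. It is an alkyne with a triple bond between C1 and C9. C9 is the end carbon and carries one hydrogen. C1 carries a chain of two methylene carbons, and that chain ends in the methyl ester group.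

Now the right side of the arrow. I compare it with the left, atom by atom. C2 is bonded to C1 there. N6 is bonded to C9 there. So two bonds form. C2-N8 drops to a single bond. C1-C9 is triple on the left and double on the right. The new ring runs through C1, C9, N6, N8 and C2. In the drawn product each of the two rings has five atoms, and they share both nitrogens. The ester chain stays on C1.

That settles the structures. I fix my scale for energies. What follows is electronic energy at B3LYP-D3(BJ)/def2-SVP in the gas phase, with each barrier counted from the complex of the two partners, wherever nothing else is named. I fix my scale for bonds too. The charges are IAO charges and the bond orders are of Wiberg's kind, in the IAO basis.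

I take the two distances C2-C1 and N6-C9. The point at 2% of the stretch of the path in which the bonds change has an electronic energy at B3LYP-D3(BJ)/def2-SVP in the gas phase of 9.1 kcal/mol above the complex of the two partners, with 2.73 Å for C2-C1 (bond order 0.06), 2.52 Å for N6-C9 (0.07).

Where does the transition state lie? 38% of the stretch of the path in which the bonds change lies before the transition state.

How high is it? In the calculation there is a barrier of 16.9 kcal/mol in electronic energy above the complex of the two partners at B3LYP-D3(BJ)/def2-SVP in the gas phase. Right beside it stands a barrier of 19.3 kcal/mol in electronic energy above the complex of the two partners at ωB97M-V/def2-TZVP//B3LYP-D3(BJ)/def2-SVP in the gas phase.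

How far have the two forming bonds come at that saddle point? At the transition state the two forming bonds stand, on average, at 29% of their change in bond order; under 40% counts as early and over 60% as late, so it is early; the per cent of the stretch measures something else, the place on the way. Along the path the bonds change in one stage.

Then I return to C2-C1 and N6-C9. The point at 76% of the stretch of the path in which the bonds change has an electronic energy at B3LYP-D3(BJ)/def2-SVP in the gas phase of 9.7 kcal/mol below the complex of the two partners, with 1.72 Å for C2-C1 (bond order 0.86), 1.81 Å for N6-C9 (0.77).

The path goes on beyond the point at 76% of that stretch: the energy there is still 39.8 kcal/mol above the minimum at the product end of the path. The calculation gives a reaction energy that comes to -49.5 kcal/mol in electronic energy between the minima at the two ends of the path at B3LYP-D3(BJ)/def2-SVP in the gas phase.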